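`COC[N+:8]([BH-:1](C)C)=[C:2](C)C>>COC[N:8]([B:1](C)C)[CH:2](C)C`

`CCC[N+:8]([BH-:1](C)C)=[C:2](C)C>>CCC[N:8]([B:1](C)C)[CH:2](C)C`

Each of the two reactions drawn here, read from left to right, is a hydride shift from boron to carbon in the Lewis adduct of a borane and an imine.

Both the methoxymethyl member and the propyl member carry the same working part, and that is where I start reading. Boron B1 holds two methyl groups and the hydrogen H1, and it is bonded to nitrogen N8. N8 is double-bonded to carbon C2, which holds two methyl groups of its own. As drawn, N8 has a formal plus charge and B1 a formal minus charge. In both reactions one bond forms, H1-C2, and one breaks, B1-H1, and C2-N8 drops to a single bond. B1 and N8 are joined by a single bond on both sides of the arrow. The one change between the members is the third group on N8. It sits directly on an atom of the C2-N8 bond, one bond from B1 and one from C2. Counting out from N8, each group starts with a methylene and ends with a methyl; the atom between them is an oxygen in the methoxymethyl member and a methylene carbon in the propyl member. Each product is neutral: N8 holds a dimethylboryl group, an isopropyl group made of C2, H1 and two methyls, and its third group.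

One set of geometries, from B3LYP-D3(BJ)/def2-SVP, serves both kinds of energy, and the harmonic frequencies come from there too; the two barriers have one kind of zero: the reactant at its lowest located minimum; a gap is called only where it is larger than 1.0 kcal/mol; all barriers here come from one level, B3LYP-D3(BJ)/def2-SVP, in the gas phase; for the free energies every molecule counts as an ideal gas at 1 atm and 298.15 K.

For the methoxymethyl member the barrier in electronic energy is 23.9 kcal/mol, for the propyl member it is 25.4 kcal/mol; the methoxymethyl member's is the lower by 1.5 kcal/mol.

In free energy the barrier is 23.5 kcal/mol for the methoxymethyl member and 24.7 kcal/mol for the propyl member; between the two lies a gap of 1.2 kcal/mol, the methoxymethyl member being the lower.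

The barriers move by -0.4 kcal/mol for the methoxymethyl member and by -0.7 kcal/mol for the propyl member between electronic energy and free energy; the gap, the propyl member's barrier less the methoxymethyl member's, goes from +1.5 kcal/mol to +1.2 kcal/mol: a move of 0.3 kcal/mol.

Across 115 counted pairs of 80 reactions in this class, the sizes of the moves have these medians: 0.7 kcal/mol for a barrier, 0.6 kcal/mol for a gap; for eight of ten gaps the move is 1.3 kcal/mol or less; among the 75 pairs with a called gap in electronic energy the order is the same in free energy for 66, the other way round for none and too close to call for 9; this pair is among those counted.

Where a further pair of the class comes in, carry the gap over from electronic energy to free energy unchanged and allow 1.3 kcal/mol, which covers eight cases of ten; a barrier by itself moves by 0.7 kcal/mol in the median, more than a gap (0.6 kcal/mol) but less than twice as far; the 1.3 kcal/mol comes from the spread of the gaps' moves and holds nothing of the error of the harmonic treatment.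

For this pair the gap's move is 0.3 kcal/mol: within the 1.3 kcal/mol of eight in ten; the methoxymethyl member has the lower barrier in electronic energy and in free energy alike: the order holds.

How often such an estimate holds was counted on some computed cases of the class; for further cases it may hold less often.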